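`CC(C)/[N:7]=[CH:1]/[O:5][C:4](C)=O>>CC(C)[N:7]([C:4](C)=O)[CH:1]=[O:5]`

`C/[N:7]=[CH:1]/[O:5][C:4](C)=O>>C[N:7]([CH:1]=[O:5])[C:4](C)=O`

Read from left to right, both reactions drawn here are of one class: each is a Mumm rearrangement.

What stays the same in both reactions is the reacting skeleton: an acetyl group, with C4 as its carbonyl carbon, is bound through O5 to C1, which carries one hydrogen and is double-bonded to N7. In each reaction the N7-C4 bond forms and the O5-C4 bond breaks, and the acetyl group thereby passes from oxygen to nitrogen. C1-O5 rises to a double bond, and C1-N7 drops to a single bond. The one group that differs is the substituent on N7: an isopropyl group in the isopropyl member, a methyl group in the methyl member. It sits directly on N7, the atom that gains the new bond to C4, and its own bond to N7 is neither formed nor broken. Each product is an imide in which N7 bears the acetyl group, the formyl group built from C1 and O5, and the substituent carried over unchanged.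

Both kinds of energy rest on the geometries computed at B3LYP-D3(BJ)/def2-SVP, and the harmonic frequencies are computed there too; the zero of both barriers is the reactant at its lowest located minimum; the numbers compared are barriers at B3LYP-D3(BJ)/def2-SVP in the gas phase; two barriers that lie 1.0 kcal/mol or less apart count as too close to call; the free energies are for 298.15 K, each molecule taken as an ideal gas at 1 atm. In electronic energy one finds a barrier of 23.5 kcal/mol for the isopropyl member and of 19.7 kcal/mol for the methyl member: the two lie 3.8 kcal/mol apart, and the methyl member has the lower barrier. The isopropyl member's barrier stands at 23.4 kcal/mol and the methyl member's at 20.2 kcal/mol in free energy; between the two lies a gap of 3.2 kcal/mol, the methyl member being the lower. Going from electronic energy to free energy, the barrier of the isopropyl member moves by -0.1 kcal/mol, that of the methyl member by +0.5 kcal/mol: the gap (the methyl member's barrier less the isopropyl member's) goes from -3.8 kcal/mol to -3.2 kcal/mol and so moves by 0.6 kcal/mol. For the 141 pairs counted in this class, which 117 reactions make up, a single barrier moves by a median of 0.3 kcal/mol, the gap of a pair by a median of 0.3 kcal/mol, signs left aside; eight of ten gaps stay within 0.6 kcal/mol; of the 74 pairs whose gap is called in electronic energy, the order in free energy is the same in 69, the reverse in none and too close to call in 5; the count takes in this pair too. As for a further pair of this class, the estimate of the gap in free energy is the gap in electronic energy, to within 0.6 kcal/mol in eight cases of ten; a barrier's own median move, 0.3 kcal/mol, does not exceed a gap's 0.3 kcal/mol; these numbers are on the change of the kind of energy alone, not on how true the harmonic treatment is. For this pair the gap's move is 0.6 kcal/mol: within the 0.6 kcal/mol that covers eight cases of ten; and the order stands: the lower barrier is the methyl member's in electronic energy and in free energy.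

How often such an estimate holds was counted on some computed cases of the class; for further cases it may hold less often.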